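`Clc1ccc(/[CH:3]=[S+:4]/[O-:7])cc1.c1coc([C:2]#[CH:8])c1>>Clc1ccc([C@@H:3]2[S:4][O:7][C:2](c3ccco3)=[CH:8]2)cc1`

`CC(C)/[CH:3]=[S+:4]/[O-:7].c1coc([C:2]#[CH:8])c1>>CC(C)[C@H:3]1[S:4][O:7][C:2](c2ccco2)=[CH:8]1`

As drawn, from left to right, either reaction is a 1,3-dipolar cycloaddition of a sulfine (a thiocarbonyl oxide) to an alkyne.

The single change between the two structures stands on C3 of the sulfine: the 4-chlorophenyl member has a 4-chlorophenyl group there, joined through the ring carbon opposite the chlorine, and the isopropyl member has an isopropyl group, joined through its central carbon. C3 is itself a reacting atom and gains a bond in the cycloaddition: the changed group sits directly on it. The rest of the drawing is common to the two members. In each sulfine, C3 carries one hydrogen and is double-bonded to S4, which bears a formal positive charge, and S4 is joined to O7, which bears a formal negative charge. The partner is the same terminal alkyne in both members: C2 carries a furan ring, attached at the ring carbon next to the ring oxygen, and is triple-bonded to C8, which carries a hydrogen. Two bonds form, C3-C8 and O7-C2, and no bond is drawn as broken. C3-S4 drops to a single bond, and C8-C2 becomes a double bond. Each product is a neutral ring of five atoms, running C3, S4, O7, C2, C8, in which S4 and O7 remain bonded to each other. The furan ring stands on C2 of this ring, and the changed group remains on C3, now a saturated carbon with one hydrogen.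

One set of geometries, from the gas phase, serves both media; two barriers that lie 1.0 kcal/mol or less apart count as too close to call; either member's barrier starts from the separated molecules; the numbers compared are electronic energies at B3LYP-D3(BJ)/def2-SVP. The 4-chlorophenyl member comes to a barrier of 9.5 kcal/mol in the gas phase, the isopropyl member to one of 9.4 kcal/mol: the two lie 0.1 kcal/mol apart, too close to call. For the 4-chlorophenyl member the barrier in a conductor-like polarizable continuum model of acetonitrile is 11.0 kcal/mol, for the isopropyl member it is 9.9 kcal/mol; between the two lies a gap of 1.1 kcal/mol, the isopropyl member being the lower. The 4-chlorophenyl member's barrier moves by +1.5 kcal/mol from the gas phase to the conductor-like model of acetonitrile, the isopropyl member's by +0.5 kcal/mol; the gap, the isopropyl member's barrier less the 4-chlorophenyl member's, goes from -0.1 kcal/mol to -1.1 kcal/mol: a move of 1.0 kcal/mol. For the 562 pairs counted in this class, which 457 reactions make up, 3.0 kcal/mol is the median size of a barrier's move and 0.4 kcal/mol that of a gap's; eight of ten gaps move by 1.0 kcal/mol or less; of the 276 pairs whose gap is called in the gas phase, the order in the conductor-like model of acetonitrile is the same in 221, the reverse in 1 and too close to call in 54; the count takes in this pair too. If a further pair of this class is in question, the estimate of the gap in the conductor-like model of acetonitrile is the gap in the gas phase, to within 1.0 kcal/mol in eight cases of ten; the barriers themselves move at least twice as far: 3.0 kcal/mol in the median against 0.4 kcal/mol; how true the continuum model is lies outside these numbers. The gap of this pair moves by 1.0 kcal/mol, which lies within the 1.0 kcal/mol that covers eight cases of ten; and an order that cannot be called in the gas phase is called in the conductor-like model of acetonitrile: the lower barrier is the isopropyl member's.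

How often such an estimate holds was counted on some computed cases of the class; for further cases it may hold less often.

The gas-phase barriers are better taken from ωB97M-V/def2-TZVP, which on the same geometries gives 19.3 kcal/mol for the 4-chlorophenyl member and 20.9 kcal/mol for the isopropyl member. By those values the 4-chlorophenyl member has the lower barrier. In acetonitrile, by the same solvent shifts as above, they become 20.8 kcal/mol for the 4-chlorophenyl member and 21.4 kcal/mol for the isopropyl member, so there the two barriers are too close to rank.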